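`CCC[C:10]1=[CH:1][CH2:5][S:6](=O)(=O)[CH2:8][CH:2]=[CH:9]1`

Look at the ring as drawn: it has seven atoms. You will find a sulfur, S6, carrying two oxygens, with a methylene carbon on each side of it, C5 and C8. C5 is joined to C1, and C8 is joined to C2. C1 sits in a ring double bond to C10, C2 sits in a ring double bond to C9, and C10 and C9 are joined to each other. A propyl group sits on C10, and that group is the only substituent on the ring carbons. Here is the step as drawn: `CCC[C:10]1=[CH:1][CH2:5][S:6](=O)(=O)[CH2:8][CH:2]=[CH:9]1>>CCC/[C:10]([CH:1]=[CH2:5])=[CH:9]/[CH:2]=[CH2:8].O=[S:6]=O`.

As drawn, from left to right, this step is a cheletropic loss of sulfur dioxide from a 2,7-dihydrothiepine 1,1-dioxide to a hexa-1,3,5-triene whose middle double bond is cis along the chain.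

Read off the drawing, C5-S6 and C8-S6 break, C5-C1, C10-C9 and C2-C8 each rise to a double bond, and C1-C10 and C9-C2 each drop to a single bond.

What would you forecast from the structures alone? The forecaster reasoned that a seven-membered ring should be flexible enough to reach the shape this loss wants, and it judged the barrier from that. The forecaster thought that the propyl group on C10 would set the two sides apart. The forecaster reasoned that stretching C5-S6 should spread allylic character over C5, C1 and C10. The propyl group could help there; stretching C8-S6 should gain no such help. So the forecaster expected C5-S6 to break ahead of C8-S6, with both going in one motion. The forecaster expected a central transition state, with both carbon-sulfur bonds stretched but unbroken. The path should run through that one transition state in one stage, with no intermediate.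

Now for the calculation, in which energies are given in electronic energy at B3LYP-D3(BJ)/def2-SVP in the gas phase, unless something else is named, and a barrier is counted from the minimum at the reactant end of the path. Throughout, the bond orders are of Wiberg's kind, in the IAO basis and the charges are IAO charges.

Where does the transition state lie? The transition state comes at 47% of the stretch of the path in which the bonds change. Look at C5-S6 and C8-S6 there: at 47% of the stretch of the path in which the bonds change the electronic energy at B3LYP-D3(BJ)/def2-SVP in the gas phase is 20.8 kcal/mol above the minimum at the reactant end of the path, with C5-S6 at 2.51 Å (bond order 0.20), C8-S6 at 2.26 Å (0.33).

How far have these two bonds gone by then? The blind forecast that the transition state would be central does not hold: the two breaking bonds have made 65% of their change in bond order at the transition state, on average: by that measure (under 40% early, over 60% late) it is late; where it lies on the way, in per cent of the stretch, is another measure.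

At what point is each breaking bond half changed? C5-S6 is half changed at 33% of the stretch of the path in which the bonds change, and C8-S6 is half changed at 43% of that stretch. The blind forecast that C5-S6 would change before C8-S6 along the path has the numbers leaning for it: they put C5-S6 ahead, though not by enough on every measure for a firm call.

How high is the transition state? The calculation gives a barrier in electronic energy above the minimum at the reactant end of the path at ωB97M-V/def2-TZVP//B3LYP-D3(BJ)/def2-SVP in the gas phase that comes to 37.5 kcal/mol. Beside it stands a barrier in electronic energy above the minimum at the reactant end of the path at B3LYP-D3(BJ)/def2-SVP in the gas phase that comes to 20.8 kcal/mol. The blind forecast of 26.0 kcal/mol for the barrier in electronic energy above the minimum at the reactant end of the path at B3LYP-D3(BJ)/def2-SVP in the gas phase was 5.2 kcal/mol too high.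

Now look at C5-S6 and C8-S6 once more. At 100% of the stretch of the path in which the bonds change the electronic energy at B3LYP-D3(BJ)/def2-SVP in the gas phase is 16.1 kcal/mol above the minimum at the reactant end of the path, with C5-S6 at 3.01 Å (bond order 0.03), C8-S6 at 2.74 Å (0.08).

The point at 100% of that stretch is not the path's end: its energy stands 8.8 kcal/mol above the minimum at the product end of the path. For the whole step you get a reaction energy in electronic energy between the minima at the two ends of the path at B3LYP-D3(BJ)/def2-SVP in the gas phase that comes to 7.3 kcal/mol.

And how many stages does the path have? The blind forecast that the path would run in one stage holds: the path has a single stage. On the same geometries the more reliable ωB97M-V/def2-TZVP gives this step a reaction energy of +18.2 kcal/mol.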